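How high is the barrier for opening this four-membered ring, and what does each level of theory give for it?

Start with the bonds. In `O=[C:9]1[CH:6]=[C:8](c2ccncc2)[CH2:7]1>>O=[C:9]=[CH:6][C:8](c1ccncc1)=[CH2:7]`, one bond has to break and none has to form: C9-C7 breaks. The other changes lie in the bonds that remain. C9-C6 rises to a double bond, C8-C7 rises to a double bond, and C6-C8 drops to a single bond.

Now read the two sides. On the left, the ring holds four carbons: C9, C6, C8 and C7. C9 carries the oxygen, C7 is the methylene carbon, and C8 carries the pyridine ring. On the right, there is an open chain. C9 is now doubly bonded to both the oxygen and C6, C7 has become a methylene end, and the pyridine ring still stands on C8.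

The step drawn here, read from left to right, is an electrocyclic ring opening of a cyclobutenone to a vinylketene.

How high is the saddle point on the way from the ring to the open chain? What do other levels give on the same structures? And how do the two ends of the step stand against each other?

To put energies on these questions, the level is B3LYP-D3(BJ)/def2-SVP in the gas phase, the energies are given in electronic energy and a barrier is counted from the reactant at its lowest located minimum, unless something else is named. The saddle point and the minima on both sides were optimised at B3LYP-D3(BJ)/def2-SVP, and every other level here is a single point on those structures.

For the ring opening, the calculation finds a barrier that comes to 25.2 kcal/mol above the reactant at its lowest located minimum, in electronic energy at B3LYP-D3(BJ)/def2-SVP in the gas phase. The first single-point result is a barrier that comes to 28.8 kcal/mol above the reactant at its lowest located minimum, in electronic energy at M06-2X/6-31G(d)//B3LYP-D3(BJ)/def2-SVP in the gas phase. The second is a barrier that comes to 27.7 kcal/mol above the reactant at its lowest located minimum, in electronic energy at ωB97M-V/def2-TZVP//B3LYP-D3(BJ)/def2-SVP in the gas phase.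

Now the two ends of the step, the ring and the open chain. Here the calculation has a reaction energy that comes to -0.9 kcal/mol between the reactant and the product, each at its lowest located minimum, in electronic energy at B3LYP-D3(BJ)/def2-SVP in the gas phase. Next comes a reaction energy that comes to 1.6 kcal/mol between the reactant and the product, each at its lowest located minimum, in electronic energy at M06-2X/6-31G(d)//B3LYP-D3(BJ)/def2-SVP in the gas phase. Then comes a reaction energy that comes to 0.1 kcal/mol between the reactant and the product, each at its lowest located minimum, in electronic energy at ωB97M-V/def2-TZVP//B3LYP-D3(BJ)/def2-SVP in the gas phase.

That leaves the shifts against the level of the geometries, taken in the same order of levels. In electronic energy in the gas phase, the change from B3LYP-D3(BJ)/def2-SVP to M06-2X/6-31G(d)//B3LYP-D3(BJ)/def2-SVP raises the barrier, counted from the reactant at its lowest located minimum, by 3.6 kcal/mol. For the second single-point level, in electronic energy in the gas phase, the change from B3LYP-D3(BJ)/def2-SVP to ωB97M-V/def2-TZVP//B3LYP-D3(BJ)/def2-SVP raises the barrier, counted from the reactant at its lowest located minimum, by 2.5 kcal/mol.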